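The bonds to settle in `COC(=O)[C:2]1=[C:5](c2ccc(C#N)cc2)[CH2:7][O:4][C:3](=O)[CH2:8]1>>COC(=O)[C:2]([C:5](c1ccc(C#N)cc1)=[CH2:7])=[CH2:8].O=[C:3]=[O:4]` are C8-C3 and C7-O4, and both have to break. The step drawn here, read from left to right, is a retro-hetero-Diels-Alder loss of carbon dioxide from a 3,6-dihydro-2-pyranone to a diene.

The left side is one molecule, a six-membered cyclic ester whose ring holds one carbon-carbon double bond. In it, C3 is the carbonyl carbon, O4 is the ring oxygen of the ester link, and C8 and C7 are the methylene carbons at the two ends of that link. The right side holds two molecules. One is carbon dioxide, made up of C3, O4 and the carbonyl oxygen already on C3. The other is an open-chain diene, a row of four carbons running C8, C2, C5, C7, with a methylene group at each end.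

No bond appears between atoms that were apart on the left, as each new double bond lies between atoms already joined. C8-C2 rises to a double bond, C5-C7 rises to a double bond, and O4-C3 rises to a double bond. C2-C5, the double bond of the ring, drops to a single bond and becomes the link between the two alkene units of the diene.

C2 carries a methyl ester group, attached through its carbonyl carbon. C5 carries a phenyl ring with a cyano group in the para position. On the diene, these two groups stand on the inner carbons, one on each alkene unit.

Both reaction energies are taken between the separate, relaxed molecules of the two sides, the reactant side's energy being taken off the product side's; in this class one molecule becomes two; the geometries, the harmonic frequencies and the energies all come from one level, B3LYP-D3(BJ)/def2-SVP in the gas phase. This step's reaction energy is 3.5 kcal/mol in electronic energy and 0.0 kcal/mol with zero-point energy: a correction of -3.5 kcal/mol. Every vibration keeps some energy even at absolute zero, its zero-point energy; where one molecule splits, some of its vibrations turn into translation and rotation of the two parts, which takes from the product side's zero-point energy. For the 8,144 computed steps of whatever class in which one molecule becomes two, the largest with 24 non-hydrogen atoms, the correction has a median of -3.8 kcal/mol, and four in five lie between -5.0 kcal/mol and -2.4 kcal/mol; without a class to go by, the estimate is the electronic reaction energy less 3.8 kcal/mol, give or take 1.4 kcal/mol. The 492 steps counted for this class have their median correction at -3.6 kcal/mol, and four in five of the corrections lie between -3.9 kcal/mol and -3.3 kcal/mol; this step's own correction lies inside that range. The finer rule puts the reaction energy with zero-point energy of a further step of the class at its electronic reaction energy less 3.6 kcal/mol, margin 0.3 kcal/mol, that range's farthest reach from its median; it is the correction's spread that the margin measures: how accurate the reaction energy is at this level is another matter. Worked on this step, the rule by the count of molecules gives -0.3 kcal/mol; computed: 0.0 kcal/mol; 0.3 kcal/mol apart, inside the count's margin of 1.4 kcal/mol. By the class's rule the estimate is 3.5 kcal/mol less 3.6 kcal/mol, or -0.1 kcal/mol: a gap of 0.1 kcal/mol to the computed 0.0 kcal/mol, inside that rule's margin of 0.3 kcal/mol; on this step the class's rule is the closer of the two.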